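The tert-butyl member is `CC(C)/[CH:4]=[S+:2]/[O-:6].CC(C)(C)[C:5]#[CH:3]>>CC(C)[C@H:4]1[S:2][O:6][CH:3]=[C:5]1C(C)(C)C`, and the 4-nitrophenyl member is `CC(C)/[CH:4]=[S+:2]/[O-:6].O=[N+]([O-])c1ccc([C:5]#[CH:3])cc1>>CC(C)[C@H:4]1[S:2][O:6][CH:3]=[C:5]1c1ccc([N+](=O)[O-])cc1`.

Each of the two reactions drawn here, read from left to right, is a 1,3-dipolar cycloaddition of a sulfine (a thiocarbonyl oxide) to an alkyne.

Both members start from the same sulfine, `CC(C)/[CH:4]=[S+:2]/[O-:6]`. Its carbon, C4, carries one hydrogen and an isopropyl group and is double-bonded to S2, and S2 is also bonded to O6. S2 bears a formal positive charge and O6 a formal negative charge. The partner in each member is a terminal alkyne with a C5-C3 triple bond, in which C3 carries a hydrogen and C5 carries the group that differs. In both members, two bonds form: C4-C5 and O6-C3. C4-S2 drops to a single bond and C5-C3 drops to a double bond, and no bond is drawn as breaking. The one group that is changed sits directly on C5, an atom that acquires a new bond. In the tert-butyl member, C5 is attached to a carbon bearing three methyl groups, as in `[CH:3]#[C:5]C(C)(C)C`. In the 4-nitrophenyl member, C5 is attached to a benzene ring with a nitro group at the para position, as in `[CH:3]#[C:5]c1ccc([N+](=O)[O-])cc1`, so the nitro group stands further off from the reacting atoms. Each product, `CC(C)[C@H:4]1[S:2][O:6][CH:3]=[C:5]1C(C)(C)C` for the tert-butyl member and `CC(C)[C@H:4]1[S:2][O:6][CH:3]=[C:5]1c1ccc([N+](=O)[O-])cc1` for the 4-nitrophenyl member, is a neutral ring of five atoms running C4, S2, O6, C3, C5. C4 is a stereocentre holding the isopropyl group and a hydrogen, and the group on C5 stays on the ring double bond.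

Which barrier is the lower is said only for gaps over 1.0 kcal/mol; either member's barrier starts from the separated molecules; the barriers are given in electronic energy, in the gas phase; the geometries come from B3LYP-D3(BJ)/def2-SVP for both levels.

For the tert-butyl member the barrier at B3LYP-D3(BJ)/def2-SVP is 14.9 kcal/mol, for the 4-nitrophenyl member it is 7.9 kcal/mol: the two lie 7.0 kcal/mol apart, and the 4-nitrophenyl member has the lower barrier.

The tert-butyl member comes to a barrier of 25.9 kcal/mol at ωB97M-V/def2-TZVP, the 4-nitrophenyl member to one of 20.2 kcal/mol: the two lie 5.7 kcal/mol apart, and the 4-nitrophenyl member has the lower barrier.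

With the change of level the tert-butyl member's barrier moves by +11.0 kcal/mol and the 4-nitrophenyl member's by +12.3 kcal/mol: the gap (the 4-nitrophenyl member's barrier less the tert-butyl member's) goes from -7.0 kcal/mol to -5.7 kcal/mol and so moves by 1.3 kcal/mol.

Taking the counted pairs of the class together, 613 pairs of 496 reactions, the median size of a barrier's move is 10.3 kcal/mol, that of a gap's move 0.5 kcal/mol; 1.1 kcal/mol or less is the move of eight gaps in ten; of the 310 pairs with a called gap at B3LYP-D3(BJ)/def2-SVP the order is the same at ωB97M-V/def2-TZVP for 240, the other way round for none and too close to call for 70; the class's count takes in this pair too.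

When a further pair of the class is taken up, take the gap at B3LYP-D3(BJ)/def2-SVP as the estimate of the gap at ωB97M-V/def2-TZVP, usually to within 1.1 kcal/mol; a single barrier is another matter: its median move, 10.3 kcal/mol, is at least twice the gap's, 0.5 kcal/mol; these numbers are on the change of level alone, not on how true either level is.

This pair's gap moves by 1.3 kcal/mol, beyond the allowance of 1.1 kcal/mol; the 4-nitrophenyl member has the lower barrier at B3LYP-D3(BJ)/def2-SVP and at ωB97M-V/def2-TZVP alike: the order holds.

How often such an estimate holds was counted on some computed cases of the class; for further cases it may hold less often.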